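In `C[C:6](C)(c1ccc(C#N)cc1)[c:8]1[n:5][o:4][c:2](=O)[o:1]1>>C[C:6](C)(c1ccc(C#N)cc1)[N:5]=[C:8]=[O:1].O=[C:2]=[O:4]`, C6-N5 has to form, while C6-C8, N5-O4 and C2-O1 have to break. The step drawn here, read from left to right, is a loss of carbon dioxide from a dioxazolone to an isocyanate (the Lossen type). The molecule on the left is a five-membered ring of two carbons, one nitrogen and two oxygens, with a side chain on one of its carbons. C8 carries that chain and is drawn with a double bond to N5; from N5 the ring runs on through O4, C2 and O1 and closes back onto C8. C2 also bears a carbonyl oxygen outside the ring, an atom with no label. The side chain starts at C6, which holds two methyl groups and a benzene ring, and that benzene ring has a cyano group opposite its link to C6. On the right stand two separate molecules. One is the isocyanate `C[C:6](C)([N:5]=[C:8]=[O:1])c1ccc(C#N)cc1`. Here C6 leaves its partner C8 and passes to N5, taking both methyl groups and the benzene ring with it. N5 has lost O4 and is now the nitrogen between C6 and C8, and C8-O1 rises to a double bond, which gives the chain of two double bonds from N5 through C8 to O1. The other molecule is `O=[C:2]=[O:4]`, made of C2, O4 and the carbonyl oxygen. With O1 gone from C2, O4-C2 rises to a double bond. All energies are electronic energies in the gas phase; a reaction energy is the difference between the separate, relaxed molecules of the two sides; the geometries come from B3LYP-D3(BJ)/def2-SVP and stay the same at both levels. The reaction energy of this step is -42.4 kcal/mol at B3LYP-D3(BJ)/def2-SVP, -39.3 kcal/mol at ωB97M-V/def2-TZVP: the reaction energy shifts by +3.1 kcal/mol. Over 256 counted steps of this class, the median shift is +3.1 kcal/mol, with eight of ten between +2.8 kcal/mol and +3.5 kcal/mol; this step is among those counted and lies inside that span. As to a further step of the class, add 3.1 kcal/mol to its reaction energy at B3LYP-D3(BJ)/def2-SVP to estimate the one at ωB97M-V/def2-TZVP, give or take 0.4 kcal/mol, as far as that span reaches from the median; the margin is on the shift between the two levels alone, not on how accurate either level is. On this step -42.4 kcal/mol plus 3.1 kcal/mol gives -39.3 kcal/mol, which is the value computed at ωB97M-V/def2-TZVP to the tenth.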